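`C[C:3]#[N+:4][N-:8][C:5](OC(F)(F)F)=[CH2:9]`

A methyl group sits on C3 and a trifluoromethoxy group on C5 in the step `C[C:3]#[N+:4][N-:8][C:5](OC(F)(F)F)=[CH2:9]>>C[C:3]1=[N:4][N:8]=[C:5](OC(F)(F)F)[CH2:9]1`.

The step drawn here, read from left to right, is a 1,5-electrocyclisation of an N-vinyl nitrile imine.

What is the molecule on the left? It is an open chain. C3 has a triple bond to N4, which bears a formal positive charge. N4 is bonded to N8, which bears a formal negative charge. N8 is bonded to C5, and C5 has a double bond to C9, a methylene end.

What is the molecule on the right? It is a five-membered ring with no formal charge on any atom. The ring runs through C3, N4, N8, C5 and C9, in that order.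

Which bond is new? C3-C9 forms, and it closes the ring between the carbon that held the triple bond and the methylene end. No link drawn between two atoms is gone.

Which of the drawn bonds change their multiplicity? C5-C9 drops to a single bond. N8-C5 rises to a double bond. C3-N4 drops to a double bond.

The geometries come from B3LYP-D3(BJ)/def2-SVP and stay the same at both levels; each reaction energy is taken between the reactant and the product, each at its lowest located minimum; all energies are electronic energies in the gas phase.

This step's reaction energy reads -37.1 kcal/mol at B3LYP/def2-SVP and -37.7 kcal/mol at B3LYP-D3(BJ)/def2-SVP, a shift of -0.6 kcal/mol.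

Within the class, over 133 counted steps, the shift has its median at -1.5 kcal/mol; -2.1 kcal/mol to -0.7 kcal/mol holds eight of ten; among those counted, this step lies over that span.

For a further step of this class, the estimate of the reaction energy at B3LYP-D3(BJ)/def2-SVP is the value at B3LYP/def2-SVP less 1.5 kcal/mol, give or take 0.8 kcal/mol, that span's farthest reach from its median; what the margin covers is the shift's spread among the counted steps, not the error of either level.

This step by the rule: -37.1 kcal/mol less 1.5 kcal/mol comes to -38.6 kcal/mol, against -37.7 kcal/mol at B3LYP-D3(BJ)/def2-SVP; the difference, 0.9 kcal/mol, is outside the margin. B3LYP-D3(BJ)/def2-SVP puts this step's reaction energy too high: on the same geometries ωB97M-V/def2-TZVP gives -49.2 kcal/mol.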